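On seeing `CN(C)C#N` and `COC`, the forecaster thought of a swap of two groups between two heteroatoms. The labelled reaction is `C[N:5](C)[C:7]#N.C[O:6][CH3:9]>>C[N:5](C)[CH3:9].C[O:6][C:7]#N`. C9-N5 and O6-C7 are the new bonds, while C9-O6 and N5-C7 are lost. The reacting atoms form a ring of four atoms at the transition state.

How high would the barrier be? The forecaster reasoned that a four-centre exchange should be costly. It reasoned that the methyl carbon would have to bridge oxygen and nitrogen in a flattened arrangement with five neighbours. The forecaster pictured the cyano carbon bridging the same two heteroatoms with its triple bond kept, so that overlap in the ring should be poor. The forecaster argued that neither partner would stabilise charge, and that no solvent would be there to help. A very high barrier was expected on these reasons.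

Where would the saddle point lie? The forecaster judged the exchange to be roughly balanced, and it reasoned that the transition state should therefore be central. The methyl group was expected to sit between oxygen and nitrogen, with the bond from methyl carbon to oxygen clearly stretched. The forecaster assumed that the bond from nitrogen to the cyano carbon would be stretched somewhat less, since it thought a slim cyano carbon could bridge at closer range.

The RGD1 data set reports no path followed from this saddle point at a DFT level; it assigned the saddle point to this reaction with a trained classifier. The saddle point and the energies are the set's: electronic energies at B3LYP-D3/TZVP in the gas phase, each side as the set optimised it, each molecule on its own. Ours, at B3LYP-D3(BJ)/def2-SVP on the set's geometries, are the bond orders (Wiberg, IAO basis) and the IAO charges.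

What does the methyl side of the ring look like? The optimised saddle point has a C9-O6 distance of 2.16 Å at the transition state. On that length, the forecast of 2.05 Å for C9-O6 came out 0.11 Å too short, which counts as a hit. The partner contact on the same carbon is a C9-N5 distance of 2.07 Å.

What of the cyano side? Here the geometry shows an N5-C7 distance of 1.39 Å. The forecast of 1.90 Å for N5-C7 came out 0.51 Å too long. Across the ring the calculation finds an O6-C7 distance of 2.10 Å.

How much bonding stands behind these distances? For the two breaking bonds, the bond order of N5-C7 at the transition state, 1.04, is larger than that of C9-O6, 0.42. For the two forming bonds, the bond order of C9-N5 at the transition state, 0.41, is larger than that of O6-C7, 0.19.

How far has each bond come? At the methyl carbon, C9-O6 has made 58% of its change in bond order at the transition state, and C9-N5 has made 40% of its change in bond order. At the cyano carbon, O6-C7 has made 16% of its change in bond order, and N5-C7 has made 14% of its change in bond order. Over the whole ring, the four forming and breaking bonds have made 32% of their change in bond order on average. The same bond orders yield a synchronicity of 0.65 at the transition state. As to the position of the saddle point, the blind forecast that the transition state would be central does not hold: this is an early transition state.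

What do the two sides differ by in energy? The exchange comes with a 6.8 kcal/mol reaction energy. At this level, for the separate molecules, that is more uphill than the roughly balanced exchange the forecaster expected. The way back has a reverse barrier of 75.1 kcal/mol above the separate products.

How high is the forward climb? The computed energies give a barrier above the separate reactants that comes to 81.9 kcal/mol. Against this number, the blind forecast of 52.0 kcal/mol for the barrier came out 29.9 kcal/mol too low.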